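`C/[N:2]=[N+:4](\[O-:6])[C@@H:1](C)N`

C1-O6 has to be made and C1-N4 has to be broken in `C/[N:2]=[N+:4](\[O-:6])[C@@H:1](C)N>>C/[N:2]=[N:4]\[O:6][CH:1](C)N`. In this step, as in every member of its class, a carbon-oxygen bond forms and a carbon-nitrogen bond breaks; the members are steps that start from one molecule, all from a public data set and recomputed here. The class takes in which changing bonds share an atom and leaves out all else in a structure; in size the members go up to 10 non-hydrogen atoms. The starting material is an azoxy compound. N2 carries a methyl group and is double-bonded to N4. N4 holds the formal positive charge, and its other two neighbours are O6, which holds the formal negative charge, and C1. C1 is a stereocentre, drawn with a set configuration, and beyond N4 it bears a hydrogen, a methyl group and an amino group. Both changing bonds meet at C1: its partner changes from N4 to O6, the oxygen already attached to N4. The product is an open chain with no formal charges. O6 now stands between N4 and C1 as a new ether-type link, N4 has lost its bond to carbon and bears N2 and O6, and C1 bears O6 along with its hydrogen, methyl group and amino group, with no stereo mark in the drawing. At the saddle point of this step, three of the four labelled atoms form a ring, and the fourth lies outside it. Both barriers count from the minimum at the reactant end of the path, at B3LYP-D3(BJ)/def2-SVP in the gas phase, with geometries and harmonic frequencies of that level; in this class one molecule passes through the saddle point. Zero-point energy is what a molecule's vibrations keep at absolute zero; a barrier takes in its change from starting point to saddle point. This step's barrier is 50.4 kcal/mol in electronic energy and 47.5 kcal/mol with zero-point energy: a correction of -2.9 kcal/mol. The class is counted over 137 steps: their median correction is -2.1 kcal/mol, and four in five of them fall between -2.7 kcal/mol and -0.9 kcal/mol; the step told here lies under that range. The rule to carry over: electronic barrier less 2.1 kcal/mol gives the barrier with zero-point energy, within 1.2 kcal/mol for at least four in five counted steps. What the median correction gives here, 48.3 kcal/mol, misses the computed 47.5 kcal/mol by 0.8 kcal/mol: inside the margin; the margin is the longer of that range's two sides from the median, so a step beyond the end nearer the median can still lie inside it.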